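Student: How high is the barrier of this step, and how far does the number differ from one level of theory to another?

Tutor: Let us begin with the drawing, before any energy: `Cl[Si:4]Cl.COc1ccccc1[SiH:7](C)C>>COc1ccccc1[Si:7](C)(C)[SiH:4](Cl)Cl`. Look at what sits on each reacting atom. Si4 carries two chlorine atoms and has no other neighbour. Si7 carries two methyl groups, H7 and a benzene ring, and the ring carbon next to the one holding Si7 bears a methoxy group. On the right of the arrow, Si4 has four neighbours: its two chlorine atoms, the former H7 and Si7. Reading across, two bonds form, Si4-Si7 and Si4-H7, and one breaks, Si7-H7.

As drawn, from left to right, this step is an insertion of a silylene into the Si-H bond of a hydrosilane.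

The saddle point of this step and the minima on both sides were optimised once, at B3LYP-D3(BJ)/def2-SVP. Every other level below is a single point on those structures. That leaves the same questions for each level. How high is the barrier? What is the reaction energy? How large is the shift against the level of the geometry?

One convention comes ahead of the numbers: energies are given in electronic energy at B3LYP-D3(BJ)/def2-SVP in the gas phase and a barrier is counted from the separated molecules, unless something else is named.

Start where the structures came from. The calculation gives a barrier of 9.3 kcal/mol at B3LYP-D3(BJ)/def2-SVP in the gas phase, in electronic energy, above the separated molecules. Over the whole step it finds a reaction energy of -40.4 kcal/mol at B3LYP-D3(BJ)/def2-SVP in the gas phase, in electronic energy, between the separate, relaxed molecules of the two sides.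

Now take the names one at a time. The basis set stays for the next one. This single point yields a barrier of 18.5 kcal/mol at B3LYP/def2-SVP//B3LYP-D3(BJ)/def2-SVP in the gas phase, in electronic energy, above the separated molecules. For the whole step it returns a reaction energy of -30.6 kcal/mol at B3LYP/def2-SVP//B3LYP-D3(BJ)/def2-SVP in the gas phase, in electronic energy, between the separate, relaxed molecules of the two sides. From B3LYP-D3(BJ)/def2-SVP to B3LYP/def2-SVP//B3LYP-D3(BJ)/def2-SVP the barrier, counted from the separated molecules, rises by 9.2 kcal/mol; both barriers are in electronic energy in the gas phase.

Next comes a change of basis set alone. Here the calculation arrives at a barrier of 10.7 kcal/mol at B3LYP-D3(BJ)/def2-TZVP//B3LYP-D3(BJ)/def2-SVP in the gas phase, in electronic energy, above the separated molecules. The two sides of the reaction stand apart by a reaction energy of -37.3 kcal/mol at B3LYP-D3(BJ)/def2-TZVP//B3LYP-D3(BJ)/def2-SVP in the gas phase, in electronic energy, between the separate, relaxed molecules of the two sides. From B3LYP-D3(BJ)/def2-SVP to B3LYP-D3(BJ)/def2-TZVP//B3LYP-D3(BJ)/def2-SVP the barrier, counted from the separated molecules, rises by 1.4 kcal/mol; both barriers are in electronic energy in the gas phase.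

A second functional enters now, and its basis set is a new one too. This single point yields a barrier of 10.9 kcal/mol at M06-2X/6-31G(d)//B3LYP-D3(BJ)/def2-SVP in the gas phase, in electronic energy, above the separated molecules. The whole step comes out with a reaction energy of -39.0 kcal/mol at M06-2X/6-31G(d)//B3LYP-D3(BJ)/def2-SVP in the gas phase, in electronic energy, between the separate, relaxed molecules of the two sides. From B3LYP-D3(BJ)/def2-SVP to M06-2X/6-31G(d)//B3LYP-D3(BJ)/def2-SVP the barrier, counted from the separated molecules, rises by 1.6 kcal/mol; both barriers are in electronic energy in the gas phase.

Staying with that functional, we move on to another basis set. The calculation now gives a barrier of 11.1 kcal/mol at M06-2X/def2-TZVP//B3LYP-D3(BJ)/def2-SVP in the gas phase, in electronic energy, above the separated molecules. For the whole step it gives a reaction energy of -36.8 kcal/mol at M06-2X/def2-TZVP//B3LYP-D3(BJ)/def2-SVP in the gas phase, in electronic energy, between the separate, relaxed molecules of the two sides. From B3LYP-D3(BJ)/def2-SVP to M06-2X/def2-TZVP//B3LYP-D3(BJ)/def2-SVP the barrier, counted from the separated molecules, rises by 1.8 kcal/mol; both barriers are in electronic energy in the gas phase.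

One name remains, a third functional. Its single point yields a barrier of 11.2 kcal/mol at ωB97M-V/def2-TZVP//B3LYP-D3(BJ)/def2-SVP in the gas phase, in electronic energy, above the separated molecules. Across the step it returns a reaction energy of -36.0 kcal/mol at ωB97M-V/def2-TZVP//B3LYP-D3(BJ)/def2-SVP in the gas phase, in electronic energy, between the separate, relaxed molecules of the two sides. From B3LYP-D3(BJ)/def2-SVP to ωB97M-V/def2-TZVP//B3LYP-D3(BJ)/def2-SVP the barrier, counted from the separated molecules, rises by 1.9 kcal/mol; both barriers are in electronic energy in the gas phase.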